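The bonds to be made and broken stand in `C[CH:3]([CH3:4])[S@@:6](C)=[N:9]C(=O)c1ccc(C#N)cc1>>C[CH:3]=[CH2:4].C[S:6][NH:9]C(=O)c1ccc(C#N)cc1`: H4-N9 forms, H4-C4 breaks and C3-S6 breaks. The hydrogen H4 leaves the methyl carbon C4 for the nitrogen N9. The sulfur S6 stays joined to N9 and to its methyl group, S6-N9 drops to a single bond, and C4-C3 rises to a double bond. The carbonyl group on N9 and the ring with its cyano group are drawn alike on both sides. The step drawn here, read from left to right, is a syn elimination of a sulfilimine over five centres, the nitrogen taking the beta hydrogen, giving an alkene and a sulfenamide.

How high is the saddle point of this step, and is its height one number or several? Unless something else is named, an energy here is an electronic energy at ωB97M-V/def2-TZVP on geometries from B3LYP-D3(BJ)/def2-SVP in the gas phase and a barrier is counted from the reactant at its lowest located minimum. On that convention the step faces a 36.0 kcal/mol barrier above the reactant at its lowest located minimum, in electronic energy at ωB97M-V/def2-TZVP//B3LYP-D3(BJ)/def2-SVP in the gas phase.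

What becomes of that number once the vibrations enter? Zero-point energy brings a 32.3 kcal/mol barrier above the reactant at its lowest located minimum, in electronic energy with zero-point energy at ωB97M-V/def2-TZVP//B3LYP-D3(BJ)/def2-SVP in the gas phase. At the level of the geometries, the barrier, counted from the reactant at its lowest located minimum, falls by 3.7 kcal/mol when electronic energy with zero-point energy takes the place of electronic energy at B3LYP-D3(BJ)/def2-SVP in the gas phase. The next kind is enthalpy, with a 32.1 kcal/mol barrier above the reactant at its lowest located minimum, in enthalpy at ωB97M-V/def2-TZVP//B3LYP-D3(BJ)/def2-SVP in the gas phase. The level of the geometries has its own figure again: the barrier, counted from the reactant at its lowest located minimum, falls by 3.9 kcal/mol when enthalpy takes the place of electronic energy at B3LYP-D3(BJ)/def2-SVP in the gas phase.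

And free energy? The harmonic treatment gives a 32.4 kcal/mol barrier above the reactant at its lowest located minimum, in free energy (harmonic, 1 atm) at ωB97M-V/def2-TZVP//B3LYP-D3(BJ)/def2-SVP in the gas phase. For the level of the geometries, the barrier, counted from the reactant at its lowest located minimum, falls by 3.6 kcal/mol when free energy (harmonic, 1 atm) takes the place of electronic energy at B3LYP-D3(BJ)/def2-SVP in the gas phase.

What do the soft vibrations do to this figure? The treatment of low modes after Grimme gives each vibration an entropy between that of a harmonic oscillator and that of a free rotor, closer to the rotor the softer the vibration, while zero-point energy and enthalpy stay harmonic. With it the step faces a 32.5 kcal/mol barrier above the reactant at its lowest located minimum, in free energy (low modes after Grimme, 1 atm) at ωB97M-V/def2-TZVP//B3LYP-D3(BJ)/def2-SVP in the gas phase. At the level of the geometries, the barrier, counted from the reactant at its lowest located minimum, falls by 3.5 kcal/mol when free energy (low modes after Grimme, 1 atm) takes the place of electronic energy at B3LYP-D3(BJ)/def2-SVP in the gas phase.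

Does the standard state touch the free energy? On the other standard state the harmonic treatment gives a 32.4 kcal/mol barrier above the reactant at its lowest located minimum, in free energy (harmonic, 1 M) at ωB97M-V/def2-TZVP//B3LYP-D3(BJ)/def2-SVP in the gas phase. The treatment of low modes there gives a 32.5 kcal/mol barrier above the reactant at its lowest located minimum, in free energy (low modes after Grimme, 1 M) at ωB97M-V/def2-TZVP//B3LYP-D3(BJ)/def2-SVP in the gas phase.

What remains is the level of theory, with the structures held as they are. On the geometries optimised at B3LYP-D3(BJ)/def2-SVP, the saddle point's and those of the minima on both sides, the barrier in electronic energy above the reactant at its lowest located minimum in the gas phase comes to 24.0 kcal/mol at B3LYP-D3(BJ)/def2-SVP, 32.5 kcal/mol at M06-2X/6-31G(d), 34.4 kcal/mol at M06-2X/def2-TZVP, 29.2 kcal/mol at ωB97X-D/def2-SVP and 36.0 kcal/mol at ωB97M-V/def2-TZVP.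

How far does each level stand from the one that supplied the geometries? With B3LYP-D3(BJ)/def2-SVP as the reference, M06-2X/6-31G(d)//B3LYP-D3(BJ)/def2-SVP gives a barrier, counted from the reactant at its lowest located minimum, that is 8.5 kcal/mol higher, in electronic energy in the gas phase. For the larger basis, with B3LYP-D3(BJ)/def2-SVP as the reference, M06-2X/def2-TZVP//B3LYP-D3(BJ)/def2-SVP gives a barrier, counted from the reactant at its lowest located minimum, that is 10.4 kcal/mol higher, in electronic energy in the gas phase. The remaining functional completes the comparison: with B3LYP-D3(BJ)/def2-SVP as the reference, ωB97X-D/def2-SVP//B3LYP-D3(BJ)/def2-SVP gives a barrier, counted from the reactant at its lowest located minimum, that is 5.2 kcal/mol higher, in electronic energy in the gas phase.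

Where does the step lead, once the alkene and the sulfenamide have formed?

The path has a reaction energy of 0.2 kcal/mol between the minima at the two ends of the path, in electronic energy at ωB97M-V/def2-TZVP//B3LYP-D3(BJ)/def2-SVP in the gas phase.

The path also has a reaction energy of -5.9 kcal/mol between the minima at the two ends of the path, in electronic energy at B3LYP-D3(BJ)/def2-SVP in the gas phase.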